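`C[C:1](=[S:7])[O:4][c:8]1ccccc1[N+](=O)[O-]>>C[C:1]([S:7][c:8]1ccccc1[N+](=O)[O-])=[O:4]`

`COC(=O)c1cccc[c:8]1[O:4][C:1](C)=[S:7]>>COC(=O)c1cccc[c:8]1[S:7][C:1](C)=[O:4]`

The two reactions shown share their class: either one, taken from left to right as drawn, is a 1,3 shift of an aryl group from oxygen to sulfur in O-aryl thiono compounds.

The single change between the two structures is one ring substituent: a nitro group in the nitro member, a methoxycarbonyl group in the methoxycarbonyl member. Start with the left-hand side of each reaction. A benzene ring is joined through its carbon C8 to oxygen O4, and O4 is joined to C1. C1 carries a methyl group and a double bond to sulfur S7. Now the right-hand side. The ring is joined through C8 to S7, S7 is joined to C1, and C1 carries the methyl group and a double bond to O4. The right-hand side has a new bond, C8-S7, and the C8-O4 bond is gone. O4-C1 rises to a double bond and C1-S7 drops to a single bond. In both members the changed group sits on the ring carbon next to C8, on the left-hand side and the right-hand side alike, one bond from an atom whose bonds change. The nitro member has its nitrogen attached to that ring carbon; the methoxycarbonyl member has the carbonyl carbon of its ester group attached there.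

The four numbers rest on the structures optimised at B3LYP-D3(BJ)/def2-SVP, on which the harmonic frequencies are computed at the same level; a difference of 1.0 kcal/mol or less is too close to call; above that, the lower reaction energy is the more negative or less positive one; the reaction energies compared come from the single level B3LYP-D3(BJ)/def2-SVP, for the gas phase; both reaction energies are defined alike: the difference between the reactant and the product, each at its lowest located minimum, with the left-hand side subtracted; zero-point correction means adding, for each molecule, the energy that its harmonic vibrations keep at absolute zero. Taken in electronic energy, the reaction energy is -10.5 kcal/mol in the nitro member's case and -9.0 kcal/mol in the methoxycarbonyl member's, so that the nitro member lies 1.5 kcal/mol lower. In the zero-point-corrected energy, -11.0 kcal/mol is computed as the reaction energy of the nitro member, -9.7 kcal/mol as that of the methoxycarbonyl member, so that the nitro member lies 1.3 kcal/mol lower. Run the methoxycarbonyl member's reaction forwards and the nitro member's backwards, on paper: the energy of that exchange is the methoxycarbonyl member's reaction energy less the nitro member's. On going from electronic energy to the zero-point-corrected energy the reaction energy of the nitro member shifts by -0.5 kcal/mol, the one of the methoxycarbonyl member by -0.7 kcal/mol; the difference was +1.5 kcal/mol and becomes +1.3 kcal/mol: a change of 0.2 kcal/mol. The count for this class covers 160 pairs built from 145 reactions: 0.1 kcal/mol is the median size of a difference's change, 0.6 kcal/mol that of a reaction energy's shift; in eight pairs out of ten the change is 0.1 kcal/mol or less; a lower member is named in electronic energy in 60 pairs; in the zero-point-corrected energy that member stays lower in 57, gives way in none, and the call is too close in 3; this pair is one of the pairs counted for the class. For one more pair from the class, estimate the difference in the zero-point-corrected energy by the one in electronic energy; eight times out of ten the two lie within 0.1 kcal/mol; the ranking is kept in 57 of 60 ranked pairs; for a single reaction energy the median shift is 0.6 kcal/mol: at least twice a difference's 0.1 kcal/mol; the 0.1 kcal/mol reflects how the differences scatter, not how accurate the harmonic treatment is. Carried over unchanged, this pair's difference would be off by 0.2 kcal/mol, outside the 0.1 kcal/mol allowed; and the nitro member keeps the lower reaction energy from electronic energy to the zero-point-corrected energy.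

How often such an estimate holds was counted on some computed cases of the class; for further cases it may hold less often.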